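The question: which bonds change in `CCOC(=O)[C:7]1=[CH:1][CH2:3][S:5](=O)(=O)[C@@H:4]1C>>CCOC(=O)/[C:7]([CH:1]=[CH2:3])=[CH:4]\C.O=[S:5]=O`, how far apart do the barriers of this step lie in two kinds of calculation on one set of geometries, and what is to be allowed for on a next step of its class?

As drawn, from left to right, this step is a cheletropic loss of sulfur dioxide from a 3-sulfolene to a diene.

Two bonds have to break, C3-S5 and C4-S5. C3-C1 rises to a double bond, C7-C4 rises to a double bond, and C1-C7 drops to a single bond. These five bonds make up the whole five-membered ring of the reactant, which runs from C7 through C1, C3, S5 and C4 back to C7. In that ring, C7 and C1 share the one carbon-carbon double bond. C7 bears the ethyl ester group, attached through its carbonyl carbon, and C1 bears one hydrogen. C3 is a methylene carbon standing between C1 and S5. S5 is the ring sulfur and carries two oxygen atoms, each doubly bonded. C4 stands between S5 and C7, bears a methyl group and one hydrogen, and is the one stereocentre of the reactant. The two carbons on S5 differ as drawn: C3 carries two hydrogens, and C4 carries a methyl group and a hydrogen.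

New in the product is an open chain with two carbon-carbon double bonds, C3-C1 and C7-C4, linked through C1-C7. C3 is a terminal methylene. C4 is a stereocentre no longer, and its methyl group stands on the same side of C7-C4 as the ester group on C7. S5 departs with its two oxygen atoms as a separate molecule, bonded to no carbon.

Gas phase, electronic energies, barriers from the reactant at its lowest located minimum; the geometries come from B3LYP-D3(BJ)/def2-SVP.

From B3LYP-D3(BJ)/def2-SVP to B3LYP-D3(BJ)/def2-TZVP this step's barrier goes from 20.8 kcal/mol to 25.5 kcal/mol: by +4.7 kcal/mol.

Eight of ten of the 477 steps of its class computed alike show a move between +3.7 kcal/mol and +6.3 kcal/mol, with a median of +5.2 kcal/mol: this step lies inside that span.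

In eight of ten or more of these steps the class's median, added to the barrier at B3LYP-D3(BJ)/def2-SVP, gave the barrier at B3LYP-D3(BJ)/def2-TZVP to within 1.5 kcal/mol: on a next step of the class computed alike allow for that much.

For this step too the sum came within the allowance: 26.0 kcal/mol, 0.5 kcal/mol from its barrier at B3LYP-D3(BJ)/def2-TZVP. On the same geometries the more reliable ωB97M-V/def2-TZVP gives this step a barrier of 34.3 kcal/mol.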